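I start from what is drawn: `C/[CH:4]=[CH:5]/[CH:2]=[O:3].C/[CH:8]=[CH:7]/c1ccco1>>C[C@@H:4]1[CH:5]=[CH:2][O:3][C@H:7](c2ccco2)[C@H:8]1C`. C4 carries a methyl group. Its neighbour C5 leads on to C2, and C2 carries the aldehyde oxygen O3. In the other molecule, C8 carries a methyl group and C7 carries the furan ring. Now I commit to the bonds. C4-C8 forms. O3-C7 forms. C5-C2 rises to a double bond. C4-C5 drops to a single bond. C2-O3 drops to a single bond. C8-C7 drops to a single bond. The product ring has six atoms. The calculated transition state is exo for the methyl group on C8 and endo for the furan ring. Endo and exo go by the alkene's methyl group here, and not by its aryl group.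

The step drawn here, read from left to right, is a hetero-Diels-Alder reaction of a heterodiene with an alkene.

What should this cost? The forecaster reasoned that each reactant would give up part of its conjugation. The forecaster reasoned that trading two pi bonds for two sigma bonds would still pay, but that it would pay less than in an all-carbon case. The forecaster expected this because the new carbon-oxygen single bond would be not much stronger than the lost carbonyl pi bond. The forecaster concluded that the step would have a barrier to cross and would release energy overall.

I fix the ground now: the setting, unless another is named: electronic energy, ωB97M-V/def2-TZVP//B3LYP-D3(BJ)/def2-SVP, the gas phase, with a barrier measured from the separated molecules. The calculation places the saddle point at a barrier of 26.0 kcal/mol in electronic energy above the separated molecules at ωB97M-V/def2-TZVP//B3LYP-D3(BJ)/def2-SVP in the gas phase. The blind forecast of 23.0 kcal/mol for the barrier in electronic energy above the separated molecules at ωB97M-V/def2-TZVP//B3LYP-D3(BJ)/def2-SVP in the gas phase lies 3.0 kcal/mol under the calculated value.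

I go through the kinds of energy one at a time. Zero-point energy is the vibrational energy that a molecule keeps even at absolute zero. With that term included, I have a barrier of 27.8 kcal/mol in electronic energy with zero-point energy above the separated molecules at ωB97M-V/def2-TZVP//B3LYP-D3(BJ)/def2-SVP in the gas phase. Next I take a barrier of 26.9 kcal/mol in enthalpy above the separated molecules at ωB97M-V/def2-TZVP//B3LYP-D3(BJ)/def2-SVP in the gas phase. Then comes a barrier of 41.5 kcal/mol in free energy (harmonic, 1 atm) above the separated molecules at ωB97M-V/def2-TZVP//B3LYP-D3(BJ)/def2-SVP in the gas phase. After it stands a barrier of 42.1 kcal/mol in free energy (low modes after Grimme, 1 atm) above the separated molecules at ωB97M-V/def2-TZVP//B3LYP-D3(BJ)/def2-SVP in the gas phase. The standard state is the last thing I change. Here I note a barrier of 39.6 kcal/mol in free energy (harmonic, 1 M) above the separated molecules at ωB97M-V/def2-TZVP//B3LYP-D3(BJ)/def2-SVP in the gas phase. Its partner is a barrier of 40.2 kcal/mol in free energy (low modes after Grimme, 1 M) above the separated molecules at ωB97M-V/def2-TZVP//B3LYP-D3(BJ)/def2-SVP in the gas phase.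

Now I keep the structures and change the method. One set of structures, the saddle point and the minima on both sides as optimised at B3LYP-D3(BJ)/def2-SVP, gives a barrier in electronic energy above the separated molecules in the gas phase of 19.1 kcal/mol at B3LYP-D3(BJ)/def2-SVP, 23.4 kcal/mol at B3LYP-D3(BJ)/def2-TZVP, 20.6 kcal/mol at PBE0-D3(BJ)/def2-TZVP, 26.9 kcal/mol at ωB97X-D/def2-TZVP and 26.0 kcal/mol at ωB97M-V/def2-TZVP. I take the shifts one by one. From B3LYP-D3(BJ)/def2-SVP to B3LYP-D3(BJ)/def2-TZVP//B3LYP-D3(BJ)/def2-SVP the barrier, counted from the separated molecules, rises by 4.3 kcal/mol; both barriers are in electronic energy in the gas phase. Next, from B3LYP-D3(BJ)/def2-SVP to PBE0-D3(BJ)/def2-TZVP//B3LYP-D3(BJ)/def2-SVP the barrier, counted from the separated molecules, rises by 1.5 kcal/mol; both barriers are in electronic energy in the gas phase. And from B3LYP-D3(BJ)/def2-SVP to ωB97X-D/def2-TZVP//B3LYP-D3(BJ)/def2-SVP the barrier, counted from the separated molecules, rises by 7.8 kcal/mol; both barriers are in electronic energy in the gas phase.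

I add solvent last. Going from the gas phase to a conductor-like polarizable continuum model of toluene at B3LYP-D3(BJ)/def2-SVP, in electronic energy, moves the barrier, counted from the separated molecules, by 0.7 kcal/mol: the two values count as about the same. Next, going from the gas phase to the SMD (solvation model based on density) continuum model of toluene at B3LYP-D3(BJ)/def2-SVP, in electronic energy, raises the barrier, counted from the separated molecules, by 2.0 kcal/mol. Then I turn to the other solvent. Going from the gas phase to a conductor-like polarizable continuum model of acetonitrile at B3LYP-D3(BJ)/def2-SVP, in electronic energy, raises the barrier, counted from the separated molecules, by 1.3 kcal/mol. Finally, going from the gas phase to the SMD (solvation model based on density) continuum model of acetonitrile at B3LYP-D3(BJ)/def2-SVP, in electronic energy, raises the barrier, counted from the separated molecules, by 2.0 kcal/mol.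

Where does the step lead? I start with a reaction energy of -15.1 kcal/mol in electronic energy between the minima at the two ends of the path at B3LYP-D3(BJ)/def2-SVP in the gas phase. I then note a reaction energy of -19.8 kcal/mol in electronic energy between the minima at the two ends of the path at ωB97M-V/def2-TZVP//B3LYP-D3(BJ)/def2-SVP in the gas phase. The path closes with a reaction energy of -24.5 kcal/mol in electronic energy between the separate, relaxed molecules of the two sides at ωB97M-V/def2-TZVP//B3LYP-D3(BJ)/def2-SVP in the gas phase. The blind forecast of -17.0 kcal/mol for the reaction energy in electronic energy between the separate, relaxed molecules of the two sides at ωB97M-V/def2-TZVP//B3LYP-D3(BJ)/def2-SVP in the gas phase lies 7.5 kcal/mol over the calculated value.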